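What changes when the alkyne `CCC#COCC` is replaced by `CCC#CC(C)(C)C` in the addition of difluorocarbene, `F[C]F`?

The reaction as drawn for the ethoxy member is `[F:7][C:5][F:8].CCO[C:3]#[C:1]CC>>CCO[C:3]1=[C:1](CC)[C@:5]1([F:7])[F:8]`, and for the tert-butyl member it is `[F:7][C:5][F:8].CC[C:1]#[C:3]C(C)(C)C>>CC[C:1]1=[C:3](C(C)(C)C)[C@:5]1([F:7])[F:8]`. Both alkynes carry an ethyl group on C1. On C3 the ethoxy member carries an ethoxy group, bound through its oxygen, and the tert-butyl member carries a tert-butyl group, bound through its quaternary carbon. The carbene carbon C5 holds the two fluorines, F7 and F8. C5-C1 and C5-C3 form, and a ring closes. The one change sits directly on C3, an atom that gains a bond.

From these structures the forecaster reasoned that the oxygen on C3 would pass lone-pair density into the triple bond. It expected the electrophilic carbene to find a better partner in that alkyne. The tert-butyl group was thought to give only a weak inductive push and no conjugation, and its methyl groups were expected to stand in the carbene's way at C3. The forecaster concluded that the ethoxy member would have the lower barrier, and it guessed a size for the gap as well.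

Barriers are counted from the complex of the two partners; unless something else is named they are given in electronic energy, in the gas phase, at ωB97M-V/def2-TZVP//B3LYP-D3(BJ)/def2-SVP. The blind forecast that the ethoxy member would have the lower barrier holds: the barrier in electronic energy above the complex of the two partners at ωB97M-V/def2-TZVP//B3LYP-D3(BJ)/def2-SVP in the gas phase for the tert-butyl member, 9.1 kcal/mol, is higher than that for the ethoxy member, 7.4 kcal/mol. As to the size of the effect, the blind forecast of 4.0 kcal/mol for the gap by which the ethoxy member would lie below the other, both barriers taken in electronic energy above the complex of the two partners at ωB97M-V/def2-TZVP//B3LYP-D3(BJ)/def2-SVP in the gas phase, came out 2.3 kcal/mol too large. Between the two members, the barrier in electronic energy above the complex of the two partners at ωB97M-V/def2-TZVP//B3LYP-D3(BJ)/def2-SVP in the gas phase of the tert-butyl member lies 1.7 kcal/mol above that of the ethoxy member. A second pair of barriers completes the energies: the calculation has a 3.8 kcal/mol barrier in electronic energy above the complex of the two partners at B3LYP-D3(BJ)/def2-SVP in the gas phase for the ethoxy member. Beside it stands a 5.5 kcal/mol barrier in electronic energy above the complex of the two partners at B3LYP-D3(BJ)/def2-SVP in the gas phase for the tert-butyl member.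

Now the two transition states. By bond order is meant the Wiberg bond order in the IAO basis, by charge the IAO charge, at B3LYP-D3(BJ)/def2-SVP. The transition state is early in both members. The bond to ask about then is C5-C3, which forms at the atom that carries the changed group. The share of its change in bond order that C5-C3 has made at the transition state of the tert-butyl member, 35%, is larger than that at the transition state of the ethoxy member, 29%. The other new bond, C5-C1, forms at C1, and C1 carries the ethyl group in both members. C5 is the carbene carbon in both. The two members are about the same in the share of its change in bond order that C5-C1 has made and the charge on C5, all at the transition state.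

Where the step ends comes next. The reaction energy in electronic energy between the minima at the two ends of the path at ωB97M-V/def2-TZVP//B3LYP-D3(BJ)/def2-SVP in the gas phase for the tert-butyl member, -48.6 kcal/mol, is higher than that for the ethoxy member, -55.7 kcal/mol.

Back at the transition state, the two carbons of the triple bond remain to be looked at. At C3, which bears the changed group, the charge on C3 at the transition state of the ethoxy member, 0.16 e, is more positive than that at the transition state of the tert-butyl member, -0.02 e. At C1, the charge on C1 at the transition state of the tert-butyl member, 0.00 e, is more positive than that at the transition state of the ethoxy member, -0.07 e.

Does the charge on C1 at the transition state go along with the barrier in this pair?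

In this pair the lower barrier in electronic energy above the complex of the two partners at ωB97M-V/def2-TZVP//B3LYP-D3(BJ)/def2-SVP in the gas phase goes with the more negative charge on C1 at the transition state.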